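The question is which bonds change, and between which labelled atoms, in the step `Brc1ccc(-c2cccc([C:8]3=[CH:10][C:1](=[O:7])[C:3](=[O:4])[O:9]3)c2)cc1>>Brc1ccc(-c2cccc([C:8]([CH:10]=[C:1]=[O:7])=[O:9])c2)cc1.[C-:3]#[O+:4]`.

As drawn, from left to right, this step is a loss of carbon monoxide from a furan-2,3-dione to an alpha-oxoketene.

The reactant has a five-membered ring of four carbons and one oxygen. C8 bears the aryl substituent, a phenyl ring that carries a para-bromophenyl group meta to C8. C8 also holds the ring oxygen O9 and is drawn with a double bond to C10, which bears the one hydrogen of the ring. Next to C10 stands C1, a ketone carbon with its oxygen O7. Next to C1 stands C3, a carbonyl carbon with its oxygen O4. C3 closes the ring to O9, and O9, C3 and O4 make up an ester group.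

Two bonds break, and both belong to C3: O9-C3 and C3-C1. C3 departs with O4 as carbon monoxide, drawn with a triple bond between C3 and O4. The organic product is an open chain running from the aryl group through C8, C10 and C1 to O7. In it, O9-C8 rises to a double bond, which makes C8 a ketone carbon bearing the aryl group. C10-C8 drops to a single bond and C1-C10 rises to a double bond. C10 keeps its hydrogen, and C1, now bound to C10 and O7 alone, is the ketene carbon, with O7-C1 drawn double on both sides of the arrow.

B3LYP-D3(BJ)/def2-SVP, gas phase, for energies, geometries and harmonic frequencies alike; in this class one molecule passes through the saddle point, and both barriers count from the reactant at its lowest located minimum.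

Vibrations keep half a quantum each even at absolute zero: the zero-point energy; its change on the way to the saddle point goes into the barrier.

28.3 kcal/mol in electronic energy, 25.6 kcal/mol with zero-point energy: a correction of -2.7 kcal/mol.

313 reactions counted for the class: a median correction of -2.8 kcal/mol, four in five between -3.0 kcal/mol and -2.5 kcal/mol.

Among these reactions a correction of -2.8 kcal/mol brought the electronic barrier to the one with zero-point energy, within a margin of 0.3 kcal/mol, in at least four cases in five.

What the median correction gives here, 25.5 kcal/mol, misses the computed 25.6 kcal/mol by 0.1 kcal/mol: inside the margin.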